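How far along its path does the saddle point of the step `CS[C:3]([O:4][CH2:2][C:8](c1ncco1)=[CH2:9])=[S:7]>>CS[C:3](=[O:4])[S:7][CH2:9][C:8](c1ncco1)=[CH2:2]` lie, and where does it stand among the steps of its class?

The ring in which the bonds change is that of the six reacting atoms at the saddle point, S7, C3, O4, C2, C8 and C9, and its shape there is a boat. The step drawn here, read from left to right, is a concerted [3,3] rearrangement of an O-allylic thiono compound to the S-allylic thiolo compound.

In the reactant `[CH2:9]=[C:8]([CH2:2][O:4][C:3](=[S:7])SC)c1ncco1`, C3 is the central carbon of a dithiocarbonate group. It bears S7 by a double bond, O4 by a single bond and a methylthio group by a single bond, and the methylthio group stays on C3 through the step. O4 is joined to C2, a methylene carbon with two hydrogens. C2 is bonded to C8, and C8 carries C9, a terminal methylene, by a double bond. C8 is thus the middle carbon of a three-carbon allylic unit. It bears the one substituent on that unit beyond hydrogen: an oxazole ring, attached through the ring carbon that stands between the ring nitrogen and the ring oxygen. That ring has five members. Neither C2 nor C9 carries anything but hydrogen besides its bonds within the chain.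

S7 and C9 are unbonded in the reactant, and S7-C9 forms. O4-C2 breaks. One bond forms and one breaks, and the bonds between them shift in the same step: C3-O4 rises to a double bond, S7-C3 drops to a single bond, C2-C8 rises to a double bond and C8-C9 drops to a single bond.

The product `[CH2:2]=[C:8]([CH2:9][S:7][C:3](=[O:4])SC)c1ncco1` therefore has C3 bonded to O4 by a double bond and to S7 and the methylthio group by single bonds. S7 is joined to C9, which is now the methylene carbon within the chain, and C2 is now the terminal methylene, double-bonded to C8. The allylic unit hangs on sulfur by its other end, and the oxazole ring stays on C8.

Energies are electronic, at B3LYP-D3(BJ)/def2-SVP in the gas phase, counted from the minimum at the reactant end of the path; how far a bond has come means the share made of its change in Wiberg bond order between the path's two ends. 23.2 kcal/mol is the barrier, -13.0 kcal/mol the reaction energy. At the saddle point S7-C9 measures 2.52 Å (bond order 0.34) and O4-C2 measures 1.86 Å (bond order 0.46). There the two forming and breaking bonds have come 42% of their way on the mean; in its class, 205 steps computed alike, the median is 42% and eight of ten lie between 40% and 44%: this step lies inside that span. Up to a reaction energy of -11.7 kcal/mol, their median, these steps make up the more downhill half, with saddle points at a median of 41%; the other half at 43%: 2 points apart, the more downhill half the less far along, but step by step the tie is weak (a correlation of +0.47 between reaction energy and progress; under +0.50): in this class the two halves do not part clearly; this step is of the more downhill half. Three classes computed alike, in the order of their median reaction energies, each with that median and with the median of how far the bonds have come at its saddle points: a Curtius rearrangement, 223 steps: -47.6 kcal/mol, 34%; this step's class, 205 steps: -11.7 kcal/mol, 42%; a [1,5]-sigmatropic hydrogen shift, 648 steps: -1.4 kcal/mol, 49%. Of every 100 steps of this step's class 0 have the bond in S7-C9's place further along at the saddle point, 77 the one in O4-C2's place, and in 23 the two are level or no call can be made; for this step no call can be made. On a next step of this step's class allow for 2 points to either side of the class's median: eight of ten or more of its steps lie within that. At the more reliable ωB97M-V/def2-TZVP the median reaction energy for the Curtius rearrangement would be about -56 kcal/mol in place of -47.6 kcal/mol.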